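The forecaster could see the drawn structures, the bonds that change, the level and the medium. It could see no number of the calculation. I start from the same drawing: `F[C:6]([CH:3]=[CH2:9])=[CH2:2].CS[C:8]1=[CH:1]C(=O)C=CC1=O>>CS[C@@:8]12C(=O)C=CC(=O)[C@@H:1]1[CH2:9][CH:3]=[C:6](F)[CH2:2]2`.

As drawn, from left to right, this step is a Diels-Alder reaction.

Partner A is `[CH2:9]=[CH:3][C:6](=[CH2:2])F`, which bears C2, C3, C6 and C9, and partner B is `CS[C:8]1=[CH:1]C(=O)C=CC1=O`, which bears C1 and C8. I read the atoms off the drawing. The fluorine sits on C6 and the methylthio group sits on C8. C1 and C8 lie in a ring of six atoms that holds two carbonyl groups. C9 joins C1 and C2 joins C8, so two bonds form and a new ring of six atoms closes. C3-C6 rises to a double bond. C9-C3, C6-C2 and C1-C8 each drop to a single bond.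

Now the forecaster's line of thought. The forecaster reasoned that the two flanking carbonyl groups should make the C1-C8 double bond strongly electron poor. It thought the fluorine on C6 would be a poor donor. The diene should then count as weakly activated, and the barrier should sit where such a diene would put it. The forecaster also expected a charge for bringing two molecules together to go on top of that barrier.

The bonds came next in its reasoning. The forecaster expected C2-C8 to trail, since it mistakenly thought the methylthio group should make C8 the less electrophilic end (this π donor in fact makes the far carbon, C1, the more electron-rich one) and since C8 should end up fully substituted. By the same mistake, C1 was thought to be the more electrophilic carbon of the ring, and that should put C9-C1 clearly ahead. It concluded that both forming bonds should still be long at the transition state, and that the transition state should lie early along the path.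

Now the calculation. I commit to the lengths first, one bond at a time. The optimised structure holds C9-C1 at 1.94 Å at the transition state. The forecast of 2.08 Å for C9-C1 came out 0.14 Å too long, which counts as a hit. The other forming bond stands with C2-C8 at 2.83 Å. The forecast of 2.58 Å for C2-C8 came out 0.25 Å too short. For scale, I note C9-C1 at 1.55 Å at the product end of the path and C2-C8 at 1.53 Å.

Next, how far has each bond come? Charges are IAO charges and bond orders are Wiberg bond orders in the IAO basis, at B3LYP-D3(BJ)/def2-SVP. The new bonds show C9-C1 with a bond order of 0.54 at the transition state and C2-C8 with a bond order of 0.14. The diene's frame shows C3-C6 with a bond order of 1.29, C9-C3 with a bond order of 1.36 and C6-C2 with a bond order of 1.57. The ring bond under attack stands as C1-C8 with a bond order of 1.30. C9-C1 has made 54% of its change in bond order, and C2-C8 has made 13% of its change in bond order. On average the two forming bonds stand at 34% of their change in bond order. The blind forecast that the transition state would be early holds: the transition state is early. The saddle point carries a single imaginary frequency of 453i cm-1, and of the stretching of the two forming bonds in the imaginary mode, C9-C1 makes up 94%.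

I turn to the partners as whole molecules. Partner A has given up 0.05 e of charge at the transition state, and partner B has taken up 0.05 e of charge at the transition state. On the orbitals, the gap from the HOMO of partner A to the LUMO of partner B at B3LYP-D3(BJ)/def2-SVP, 3.0 eV, is smaller than the gap from the HOMO of partner B to the LUMO of partner A at B3LYP-D3(BJ)/def2-SVP, 5.3 eV.

That leaves the energy, and I take it last. Energies are given in free energy (harmonic, 1 atm) at ωB97X-D/def2-TZVP//B3LYP-D3(BJ)/def2-SVP in the gas phase and a barrier is counted from the separated molecules, unless something else is named. Overall the step has a -22.5 kcal/mol reaction energy between the separate, relaxed molecules of the two sides, in free energy (harmonic, 1 atm) at ωB97X-D/def2-TZVP//B3LYP-D3(BJ)/def2-SVP in the gas phase. As for the cost of the saddle point, the 19.6 kcal/mol of electronic energy to distort partner A, the 13.1 kcal/mol of electronic energy to distort partner B and the electronic interaction energy of -25.0 kcal/mol between them add up to the barrier of 7.7 kcal/mol in electronic energy above the separated molecules at B3LYP-D3(BJ)/def2-SVP in the gas phase. The calculation gives a barrier of 31.5 kcal/mol above the separated molecules, in free energy (harmonic, 1 atm) at ωB97X-D/def2-TZVP//B3LYP-D3(BJ)/def2-SVP in the gas phase. The blind forecast of 27.5 kcal/mol for the barrier in free energy (harmonic, 1 atm) above the separated molecules at ωB97X-D/def2-TZVP//B3LYP-D3(BJ)/def2-SVP in the gas phase came out 4.0 kcal/mol too low.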